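`CCC[C@H:4]1[CH2:8][C:7](=O)[O:5]1>>CCC[CH:4]=[CH2:8].O=[C:7]=[O:5]`

`O=[C:7]1[CH2:8][C@H:4](c2c(F)c(F)c(F)c(F)c2F)[O:5]1>>O=[C:7]=[O:5].Fc1c(F)c(F)c([CH:4]=[CH2:8])c(F)c1F`

As drawn, from left to right, either reaction is a loss of carbon dioxide from a beta-lactone ([2+2] cycloreversion to an alkene).

One thing differs between the two drawings: the group on C4, propyl in the propyl member and pentafluorophenyl in the pentafluorophenyl member. Each reactant is a beta-lactone, a four-membered ring made of C4, C8, C7 and O5. C7 is the carbonyl carbon, bonded to an exocyclic oxygen as well as to C8 and O5 in the ring. C8 is a methylene. C4 carries one hydrogen, the varied group and its ring bonds to C8 and O5. In the propyl member that group is a straight chain of three carbons, joined through its end carbon. In the pentafluorophenyl member it is a six-membered carbon ring, joined through one ring carbon, with fluorine on each of the other five. In both reactions C8-C7 breaks and C4-O5 breaks, and the ring comes apart. No new pair of atoms gets a bond. C8-C4 rises to a double bond, and O5-C7 rises to a double bond. The varied group is attached directly to a reacting atom: C4 is one end of the breaking C4-O5 bond. Each reaction gives two products. One is carbon dioxide, built from C7, O5 and the carbonyl oxygen. The other is an alkene with the varied group still on C4: pentene from the propyl member, pentafluorostyrene from the pentafluorophenyl member.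

No lower barrier is named where the two lie within 1.0 kcal/mol; the barriers are given in electronic energy, in the gas phase; the geometries come from B3LYP-D3(BJ)/def2-SVP for both levels; either member's barrier starts from the reactant at its lowest located minimum. At B3LYP-D3(BJ)/def2-SVP one finds a barrier of 36.0 kcal/mol for the propyl member and of 34.1 kcal/mol for the pentafluorophenyl member; between the two lies a gap of 1.9 kcal/mol, the pentafluorophenyl member being the lower. The barriers at B3LYP-D3(BJ)/def2-TZVP are 33.0 kcal/mol for the propyl member and 30.9 kcal/mol for the pentafluorophenyl member, a gap of 2.1 kcal/mol with the pentafluorophenyl member as the lower. Going from B3LYP-D3(BJ)/def2-SVP to B3LYP-D3(BJ)/def2-TZVP, the barrier of the propyl member moves by -3.0 kcal/mol, that of the pentafluorophenyl member by -3.2 kcal/mol: the gap (the pentafluorophenyl member's barrier less the propyl member's) goes from -1.9 kcal/mol to -2.1 kcal/mol and so moves by 0.2 kcal/mol. Among 196 counted pairs that 106 reactions of the class form, a single barrier moves by a median of 3.4 kcal/mol, the gap of a pair by a median of 0.5 kcal/mol, signs left aside; eight of ten gaps stay within 1.0 kcal/mol; 151 of the pairs have a gap that is called at B3LYP-D3(BJ)/def2-SVP: at B3LYP-D3(BJ)/def2-TZVP the order is kept in 140 of these, turned round in none and too close to call in 11; this pair is among those counted. With a further pair of the class in view, the gap at B3LYP-D3(BJ)/def2-SVP stands for the gap at B3LYP-D3(BJ)/def2-TZVP, give or take 1.0 kcal/mol in eight cases of ten; the barriers themselves move at least twice as far: 3.4 kcal/mol in the median against 0.5 kcal/mol; these numbers are on the change of level alone, not on how true either level is. For this pair the gap's move is 0.2 kcal/mol: within the 1.0 kcal/mol that covers eight cases of ten; the pentafluorophenyl member has the lower barrier at B3LYP-D3(BJ)/def2-SVP and at B3LYP-D3(BJ)/def2-TZVP alike: the order holds.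

How often such an estimate holds was counted on some computed cases of the class; for further cases it may hold less often.

The barriers are better taken from ωB97M-V/def2-TZVP, which on the same geometries gives 40.5 kcal/mol for the propyl member and 41.4 kcal/mol for the pentafluorophenyl member. By those values the two barriers are too close to rank.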